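I start with what the forecaster could see. It had the two drawn molecules, the drawn product, the list of bonds that change, the method and the medium. It had no energy, no distance, no bond order. I want to walk the same road and then check each stop.

The whole step reads `CC(=O)[CH:6]=[N+:9]=[N-:4].C[C:8]#[C:2]Br>>CC(=O)[C@@H:6]1[N:9]=[N:4][C:8](C)=[C:2]1Br`. To fix the names: partner A is `CC(=O)[CH:6]=[N+:9]=[N-:4]`, which bears N4, C6 and N9, and partner B is `C[C:8]#[C:2]Br`, which bears C2 and C8. In partner A, C6 carries a hydrogen and an acetyl group, and it is joined to N9, which is joined to the terminal N4. In partner B, C8 carries a methyl group and C2 carries the bromine. The product `CC(=O)[C@@H:6]1[N:9]=[N:4][C:8](C)=[C:2]1Br` is a ring of five atoms as drawn. C6-C2 forms. N4-C8 forms. The bond C2-C8 drops to a double bond. N9 ends up between C6 and N4 inside the ring.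

Now the forecaster's reasoning, kept brief. The forecaster thought the acetyl group would pull electrons and weaken the donor ability of partner A. It reasoned that the methyl group would be a weak donor and the bromine a mild acceptor group, so that partner B should be only a moderate acceptor. The forecaster concluded that neither partner would be activated toward the other, and it expected the cost of bringing two molecules into one to come on top of the barrier. On the geometry, the forecaster judged C6 to be the nucleophilic end of partner A. It thought the bromine would make C2 the electrophilic end of the triple bond. From this it expected an uneven saddle point, with the C6-C2 contact tighter than the N4-C8 contact. The forecaster argued that both new bonds should still be long while the triple bond would be bent only slightly, so it expected a central transition state.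

Now I turn to the computed saddle point. The reacting atoms form a ring of five atoms there, in the s-cis arrangement. I check that it is a true saddle point: the frequency analysis shows a single imaginary frequency of 465i cm-1. I ask about the carbon-carbon contact. The optimised structure has a C6-C2 distance of 2.26 Å at the transition state. The forecast of 2.22 Å for C6-C2 is 0.04 Å shorter than the calculated value and counts as a hit. Next I look at the nitrogen end. Here the geometry shows an N4-C8 distance of 2.26 Å. On this second contact, the forecast of 2.60 Å for N4-C8 is 0.34 Å longer than the calculated value.

For scale I want the finished bonds. The ring closes with a C6-C2 distance of 1.49 Å at the product end of the path and an N4-C8 distance of 1.43 Å.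

How far have the bonds come? I need a convention for that: charges are IAO charges and bond orders are Wiberg bond orders in the IAO basis, at B3LYP-D3(BJ)/def2-SVP. For the carbon-carbon bond, C6-C2 stands at 29% of its change in bond order at the transition state. For the nitrogen-carbon bond, N4-C8 stands at 24% of its change in bond order. Over both, on average the two forming bonds stand at 27% of their change in bond order. The old multiple bonds get a look as well. The analysis gives a bond order of 2.46 for C2-C8 and a bond order of 2.32 for N9-N4. I also note that along the path the bonds change in one stage. As for where the saddle point sits on the way, the blind forecast that the transition state would be central does not hold: the transition state is early.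

Does charge move between the partners? In the population analysis, partner A has given up 0.09 e of charge at the transition state.

Energies come next, and they need a convention too: the level is ωB97M-V/def2-TZVP//B3LYP-D3(BJ)/def2-SVP in the gas phase and the energies are given in free energy (harmonic, 1 M), unless something else is named; a barrier is counted from the separated molecules. I begin with the pieces of the climb. What does it cost to bend each partner? The 18.6 kcal/mol of electronic energy to distort partner A, the 14.1 kcal/mol of electronic energy to distort partner B and the electronic interaction energy of -15.9 kcal/mol between them add up to the barrier of 16.8 kcal/mol in electronic energy above the separated molecules at B3LYP-D3(BJ)/def2-SVP in the gas phase.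

What does a surrounding medium do? In the polar case, going from the gas phase to the SMD (solvation model based on density) continuum model of acetonitrile at B3LYP-D3(BJ)/def2-SVP, in electronic energy, raises the barrier, counted from the separated molecules, by 1.3 kcal/mol.

I also want the end point of the step. The ring formation comes with a reaction energy of -38.7 kcal/mol in free energy (harmonic, 1 M) between the separate, relaxed molecules of the two sides at ωB97M-V/def2-TZVP//B3LYP-D3(BJ)/def2-SVP in the gas phase.

Now the question I saved: how high is the climb itself? For the step the computation yields a 30.6 kcal/mol barrier in free energy (harmonic, 1 M) above the separated molecules at ωB97M-V/def2-TZVP//B3LYP-D3(BJ)/def2-SVP in the gas phase. The blind forecast of 29.0 kcal/mol for the barrier in free energy (harmonic, 1 M) above the separated molecules at ωB97M-V/def2-TZVP//B3LYP-D3(BJ)/def2-SVP in the gas phase lies 1.6 kcal/mol under the calculated value and counts as a hit.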